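`O=[C:1]=[CH:8]Cl.C1C[CH:5]=[CH:7]O1>>O=[C:1]1[C@H:8](Cl)[C@H:5]2CCO[C@@H:7]12`

`O=[C:1]=[CH:8]F.C1C[CH:5]=[CH:7]O1>>O=[C:1]1[C@H:8](F)[C@H:5]2CCO[C@@H:7]12`

Taken from left to right as drawn, the one reaction is a [2+2] cycloaddition of a ketene with an alkene to a cyclobutanone and so is the other.

The single change between the two reactions is one atom: the chloro member carries chlorine where the fluoro member carries fluorine. In each member the left-hand side holds two separate molecules, a halogen-bearing ketene and a five-membered cyclic ether with a double bond in its ring. The right-hand side holds one molecule, a cyclobutanone fused to that five-membered ring. Two bonds form in both members: C8-C5 joins the halogen-bearing carbon of the ketene to a ring carbon of the ether, and C1-C7 joins the carbonyl carbon of the ketene to the ring carbon attached to the ether oxygen. C8-C1 drops to a single bond and C7-C5 drops to a single bond; no connection between atoms is gone. The halogen stands on C8 on both sides, directly on an atom whose bonds change; on the right-hand side C8 lies between C1 and C5.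

At neither level is a structure relaxed again: reactants and products stand as optimised at B3LYP-D3(BJ)/def2-SVP; right-hand side less left-hand side, taken between the separate, relaxed molecules of the two sides: that is either member's reaction energy; the four reaction energies are electronic energies, computed for the gas phase; a difference of 1.0 kcal/mol or less is too close to call; above that, the lower reaction energy is the more negative or less positive one.

The chloro member's reaction energy at B3LYP-D3(BJ)/def2-SVP amounts to -30.5 kcal/mol, the fluoro member's to -36.3 kcal/mol; the fluoro member's reaction energy is the lower of the two, by 5.8 kcal/mol.

The reaction energies at B3LYP-D3(BJ)/def2-TZVP are -24.4 kcal/mol (the chloro member) and -30.4 kcal/mol (the fluoro member); the difference comes to 6.0 kcal/mol, and the lower value belongs to the fluoro member.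

The difference, the fluoro member's reaction energy less the chloro member's, is itself a reaction energy: that of a formal exchange, the fluoro member's reaction run forwards and the chloro member's run backwards.

Between B3LYP-D3(BJ)/def2-SVP and B3LYP-D3(BJ)/def2-TZVP the shifts in reaction energy are +6.1 kcal/mol for the chloro member, +5.9 kcal/mol for the fluoro member; that takes the difference from -5.8 kcal/mol to -6.0 kcal/mol: a change of 0.2 kcal/mol.

The count for this class covers 45 pairs built from 58 reactions: a reaction energy shifts by 6.1 kcal/mol in the median, a difference by 0.2 kcal/mol (sizes only); eight in ten differences change by 0.7 kcal/mol at most; a lower member is named at B3LYP-D3(BJ)/def2-SVP in 39 pairs; at B3LYP-D3(BJ)/def2-TZVP that member stays lower in 38, gives way in none, and the call is too close in 1; this pair was itself counted.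

If the pair is a new one of this class, the difference at B3LYP-D3(BJ)/def2-SVP is kept as the estimate at B3LYP-D3(BJ)/def2-TZVP, with 0.7 kcal/mol either way covering eight cases out of ten; the ranking is kept in 38 of 39 ranked pairs; the 0.2 kcal/mol of a difference compares with 6.1 kcal/mol for a reaction energy on its own: at least double; what is measured is the change of level, not the error of either level.

For this pair the rule is off by 0.2 kcal/mol, a miss within the 0.7 kcal/mol that covers eight pairs in ten; at B3LYP-D3(BJ)/def2-SVP as at B3LYP-D3(BJ)/def2-TZVP, the lower reaction energy belongs to the fluoro member.

How often such an estimate holds was counted on some computed cases of the class; for further cases it may hold less often.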